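The forecaster could see the drawn structures, the list of bonds that change, and the level and medium of the calculation; no energy, no distance and no bond order was available to it. The reactant `[H]/N=C(/C#N)O[CH:6]=[O:1]` carries a formyl group on an ester oxygen: C6 bears H6 and is doubly bonded to O1. In the product `[H]/N=C(/C#N)[O+]=[C-:6][OH:1]` the hydrogen sits on O1, and C6 is drawn with a negative formal charge next to a positively charged oxygen. Four changes connect the two drawings. O1-H6 forms. C6-H6 breaks. C6-O1 drops to a single bond. The bond from C6 to the ester oxygen rises to a double bond. H6 moves between two atoms that are bonded to each other, so the reacting atoms close a ring of three atoms at the transition state.

From these structures the forecaster reasoned that the hydrogen would be partly bonded to both C6 and O1 in a tight triangle. It reasoned that the bond from carbon to hydrogen would be given up before the new bond to oxygen could pay much back, so that the shift should be costly. The forecaster judged that the product would lie well above the ester, since the two oxygen atoms flanking C6 were not expected to make up for the lost carbonyl double bond. The forecaster inferred that the transition state should therefore look like the product, with both distances to H6 expected to be those of stretched bonds. The forecaster argued that the imine and cyano groups on the far oxygen would weaken the support which that oxygen could give to C6, and that the barrier should for this reason lie at the upper end of what it expected for a shift of this kind.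

The geometry comes next. The path begins with a C6-H6 distance of 1.11 Å at the reactant end of the path and ends with an O1-H6 distance of 0.97 Å at the product end of the path. At the saddle point the calculation gives O1-H6 at 1.23 Å and C6-H6 at 1.25 Å at the transition state. For the electronic side, by bond order is meant the Wiberg bond order in the IAO basis, by charge the IAO charge, at B3LYP-D3(BJ)/def2-SVP. The calculation gives C6-H6 with a bond order of 0.52 at the transition state and O1-H6 with a bond order of 0.32, beside C6-O1 with a bond order of 1.68. As a measure of position, on average the two forming and breaking bonds stand at 38% of their change in bond order, and along the path the bonds change in one stage. The migrating hydrogen carries 0.13 e on H6 at the reactant end of the path and 0.37 e on H6 at the transition state.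

For the energies, energies are given in electronic energy at ωB97M-V/def2-TZVP//B3LYP-D3(BJ)/def2-SVP in the gas phase, unless something else is named, and a barrier is counted from the minimum at the reactant end of the path. The calculation gives a reaction energy of 41.7 kcal/mol in electronic energy between the minima at the two ends of the path at ωB97M-V/def2-TZVP//B3LYP-D3(BJ)/def2-SVP in the gas phase. The climb to the three-membered ring comes out as a barrier of 79.3 kcal/mol in electronic energy above the minimum at the reactant end of the path at ωB97M-V/def2-TZVP//B3LYP-D3(BJ)/def2-SVP in the gas phase.

The verdicts can now be taken item by item. On the energy, the blind forecast of 72.0 kcal/mol for the barrier in electronic energy above the minimum at the reactant end of the path at ωB97M-V/def2-TZVP//B3LYP-D3(BJ)/def2-SVP in the gas phase came out 7.3 kcal/mol too low. On the new bond, the blind forecast of 1.25 Å for O1-H6 at the transition state came out 0.02 Å too long, which counts as a hit. On the bond that is given up, the forecast of 1.30 Å for C6-H6 came out 0.05 Å too long, which counts as a hit. On the place of the saddle point along the path, the blind forecast that the transition state would be late does not hold: this is an early transition state.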